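I read the drawn structures before anything else. The methyl member is `C=[C:9](C)[N:2](N)[C:4](=O)[O:6]C`. The amino member is `C=[C:9](N)[N:2](N)[C:4](=O)[O:6]C`. In both, C9 is one end of a terminal alkene and is bonded to N2. N2 bears an amino group and the carbonyl carbon C4. C4 bears the methoxy oxygen O6. The one group that varies sits directly on C9.

Now the bonds. C9-O6 forms. N2-C9 breaks. C4-O6 breaks. The products are an alkene with the methoxy group on C9, `C=[C:9](C)[O:6]C` or `C=[C:9](N)[O:6]C`, and `N[N:2]=[C:4]=O`. The reacting atoms N2, C4, O6 and C9 form a ring of four atoms at the transition state. C9 takes part in two of the three changing bonds, so the varied group stands on a reacting atom.

What would one expect from that alone? The forecaster pictured C9 as carrying partial positive charge while it gives up its nitrogen. It reasoned that the lone pair of an amino group could feed into C9 and soften that charge. It argued that two nitrogens on C9 would compete for conjugation with the alkene, so that the bond to N2 should be easier to break in the amino reactant. It thought that the amino product would profit from two heteroatoms on one carbon, and that some of this should be felt at the saddle point. The methyl group, in the forecaster's view, would give only weak help. The forecaster expected the amino member to have the lower barrier by a clear gap.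

I need energies now, and unless something else is named, an energy here is an electronic energy at B3LYP-D3/TZVP in the gas phase, and a barrier is counted from the reactant as the data set optimised it on its own. The energies are the RGD1 data set's own, at B3LYP-D3/TZVP; the set assigned each saddle point to its reaction with a trained classifier and reports no path followed from any of them at a DFT level; bond orders and charges are ours, at B3LYP-D3(BJ)/def2-SVP on the data set's geometries. On which member it is: the blind forecast that the amino member would have the lower barrier holds: the barrier in electronic energy at B3LYP-D3/TZVP in the gas phase (above the reactant as the data set optimised it on its own) for the methyl member, 74.6 kcal/mol, is higher than that for the amino member, 70.7 kcal/mol. For the size of the difference, the blind forecast of 4.0 kcal/mol for the gap by which the amino member would lie below the other, both barriers taken in electronic energy at B3LYP-D3/TZVP in the gas phase (above the reactant as the data set optimised it on its own), came out 0.1 kcal/mol too large, which counts as a hit. I commit to the computed difference: the barrier in electronic energy at B3LYP-D3/TZVP in the gas phase (above the reactant as the data set optimised it on its own) of the amino member lies 3.9 kcal/mol below that of the methyl member.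

Next I look at each saddle point, bond by bond. The group sits on C9, and I ask about the breaking bond there. In the optimised structures N2-C9 at the transition state of the amino member, 2.18 Å, is longer than that bond at the transition state of the methyl member, 2.00 Å. Then the other breaking bond, away from the varied group: C4-O6 at the transition state of the amino member, 1.47 Å, is shorter than that bond at the transition state of the methyl member, 1.51 Å.

How far has each bond come? A word on terms: by bond order is meant the Wiberg bond order in the IAO basis, at B3LYP-D3(BJ)/def2-SVP on the data set's geometries. Inside the methyl member, at the transition state of the methyl member, C4-O6 is less advanced than N2-C9. Inside the amino member, at the transition state of the amino member, C9-O6 is less advanced than N2-C9, and at the transition state of the amino member, C4-O6 is less advanced than N2-C9. On the average over the three bonds, the mean share of their change in bond order that the three forming and breaking bonds have made at the transition state of the methyl member, 49%, and that at the transition state of the amino member, 46%, are about the same. On position, the transition state is central in both members. On evenness, the synchronicity at the transition state of the amino member, 0.66, is smaller than that at the transition state of the methyl member, 0.82.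

Where does the step finish in energy? For the two product sides, the reaction energy in electronic energy at B3LYP-D3/TZVP in the gas phase (between the molecules of the two sides, each as the data set optimised it on its own) for the methyl member, 30.6 kcal/mol, is higher than that for the amino member, 28.6 kcal/mol.

That leaves the forming bond at C9. The calculation finds that C9-O6 at the transition state of the methyl member, 1.72 Å, is shorter than that bond at the transition state of the amino member, 1.90 Å. Which C9-O6 distance goes with the lower barrier in this pair? In this pair the lower barrier in electronic energy at B3LYP-D3/TZVP in the gas phase goes with the longer C9-O6 distance at the transition state.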